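`N#CC[N:8]=[N+:7]=[N-:5].C[C:1]#[C:6]C=O`

The ring to watch at the saddle point has five reacting atoms, N8, N7, N5, C6 and C1, in `N#CC[N:8]=[N+:7]=[N-:5].C[C:1]#[C:6]C=O>>C[c:1]1[n:8](CC#N)[n:7][n:5][c:6]1C=O`.

The step drawn here, read from left to right, is a 1,3-dipolar cycloaddition of an azide to an alkyne.

The azide `N#CC[N:8]=[N+:7]=[N-:5]` is a chain of three nitrogens. N8 carries a methylene carbon, and that carbon carries the cyano group. N7, in the middle of the chain, has the formal plus charge, and N5, at its end, has the formal minus charge. The alkyne `C[C:1]#[C:6]C=O` has its triple bond between C1 and C6. C1 carries a methyl group, and C6 carries an aldehyde group. Two bonds form, N8-C1 and N5-C6. They close a triazole ring in `C[c:1]1[n:8](CC#N)[n:7][n:5][c:6]1C=O`, with N8 now bearing the methylene carbon as its substituent, C1 the methyl group and C6 the aldehyde group. Inside that ring stand N8-N7 and N7-N5, each drawn double in the azide, and C1-C6, drawn triple in the alkyne.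

Both barriers count from the separated molecules, at B3LYP-D3(BJ)/def2-SVP in the gas phase, with geometries and harmonic frequencies of that level; in this class two molecules meet at the saddle point. Zero-point energy is what a molecule's vibrations keep at absolute zero; a barrier takes in its change from starting point to saddle point. For this step the calculation gives 12.7 kcal/mol in electronic energy and 13.7 kcal/mol with zero-point energy: its correction is +1.0 kcal/mol. Four in five of 177 counted steps of the class show a correction from +0.5 kcal/mol to +0.9 kcal/mol, median +0.7 kcal/mol; this step's correction lies over that range. An estimate for a further step of the class: its electronic barrier and 0.7 kcal/mol on top, give or take 0.2 kcal/mol; at least four counted steps in five bear that out. The rule's answer for this step is 13.4 kcal/mol, the calculated barrier 13.7 kcal/mol; they part by 0.3 kcal/mol: outside the margin.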